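An aldehyde group, a methylene link and a methyl-bearing nitrogen ring sit on or next to the reacting atoms of the step `C[C@H]1[NH:9][C@H:5]1[CH2:3][CH:1]=O>>C[C@@H]([NH:9][CH:1]=O)[CH:5]=[CH2:3]`. The class of this step gathers steps that start from one molecule, drawn from two public data sets and recomputed alike, in each of which, as here, a carbon-nitrogen bond forms, a carbon-carbon bond breaks, a carbon-nitrogen bond breaks and a carbon-carbon single bond becomes a double bond. Membership goes by the changing bonds and by which of them share an atom, not by what else the molecule bears; the largest member has 10 non-hydrogen atoms. The reactant `C[C@H]1[NH:9][C@H:5]1[CH2:3][CH:1]=O` holds a three-membered ring of one nitrogen and two carbons. N9 is the ring nitrogen and bears one hydrogen. C5 is a ring carbon and bears one hydrogen, and the other ring carbon carries the methyl group. Outside the ring, C5 holds the side chain: C3 is a methylene carbon that joins C5 to C1, and C1 is the aldehyde carbon, with its hydrogen and its doubly bonded oxygen. N9-C1 forms, joining the ring nitrogen to the aldehyde carbon. C3-C1 breaks, parting that carbon from the methylene carbon. N9-C5 breaks, and the ring opens. C5-C3 rises to a double bond. At the saddle point, N9, C1, C3 and C5 form a ring of four atoms. New in the product `[CH2:3]=[CH:5][C@@H](C)[NH:9][CH:1]=O` are a formamide group, in which N9 bears C1, and a terminal alkene, in which C5 bears one hydrogen and C3 is a methylene end. On geometries from B3LYP-D3(BJ)/def2-SVP throughout: electronic energies in the gas phase, with barriers from the minimum at the reactant end of the path. At M06-2X/def2-TZVP this step's barrier is 51.1 kcal/mol, at ωB97M-V/def2-TZVP 49.6 kcal/mol: a move by -1.5 kcal/mol. That move has a median of +0.1 kcal/mol in its class (419 steps computed alike) and runs from -1.2 kcal/mol to +1.2 kcal/mol in eight of ten: this step lies under the lower end of that span. A small median move, +0.1 kcal/mol: the allowance is what to mind; what carries over to a next step computed alike is the barrier at M06-2X/def2-TZVP plus the class's median, with an allowance of 1.3 kcal/mol, as an estimate of the barrier at ωB97M-V/def2-TZVP: of the steps counted, eight of ten or more bear that out. On this step itself the barrier at M06-2X/def2-TZVP lies 1.5 kcal/mol from the one at ωB97M-V/def2-TZVP; the median added brings it to 51.2 kcal/mol, 1.6 kcal/mol away: outside the allowance; here the barrier at M06-2X/def2-TZVP taken as it is lies nearer than the sum. This step is one of the 419 steps counted.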